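Groups at the reacting atoms, straight off the drawing: `CN(C)C(=O)C[C:2](C)([CH3:7])[N+:9](=[O:5])[O-:1]>>CN(C)C(=O)C[C:2](C)=[CH2:7].[N:9](=[O:5])[OH:1]`. The step drawn here, read from left to right, is a five-centre loss of nitrous acid from a nitroalkane. The left side is one molecule, a nitroalkane with a dimethylamide group at the far end of its chain. C2 carries the nitro group through N9, two methyl groups, one of them C7, and a methylene that links it to the carbonyl carbon of the dimethylamide group. H7 is one of the three hydrogens on C7. In the nitro group, N9 has a formal plus charge, O5 is double-bonded to it, and O1 has a formal minus charge. The right side is two neutral molecules. One is an alkene that has the dimethylamide group: C2 there has one methyl group and the methylene link, and C7 is a methylene end. The other is nitrous acid: N9 has O5 double-bonded and O1 single-bonded, and O1 holds the former H7. New on the product side: H7-O1. Gone: H7-C7 and C2-N9. C7-C2 rises to a double bond. H7 passes from C7 to O1, and N9 leaves C2, taking O5 and O1 with it. By reaction energy is meant the difference between the separate, relaxed molecules of the two sides; one set of geometries, optimised at B3LYP-D3(BJ)/def2-SVP, serves both levels; electronic energies in the gas phase are used throughout. For this step the calculation gives a reaction energy of 29.6 kcal/mol at B3LYP-D3(BJ)/def2-SVP and of 21.6 kcal/mol at B3LYP-D3(BJ)/def2-TZVP: the reaction energy shifts by -8.0 kcal/mol. Over 94 counted steps of this class, shifts run from -7.4 kcal/mol to -5.5 kcal/mol in eight cases of ten, with a median of -6.4 kcal/mol; this step, not one of those counted, lies under that span. For a further step of this class, the class's rule gives that step's reaction energy at B3LYP-D3(BJ)/def2-TZVP as the one at B3LYP-D3(BJ)/def2-SVP less 6.4 kcal/mol, give or take 1.0 kcal/mol, as far as that span reaches from the median; it is the shift's spread that the margin measures: how near either level comes to the true value is another matter. For this step the rule yields 29.6 kcal/mol less 6.4 kcal/mol, that is 23.2 kcal/mol; the value computed at B3LYP-D3(BJ)/def2-TZVP is 21.6 kcal/mol, a gap of 1.6 kcal/mol, outside the margin; if the 6.4 kcal/mol is left out, the gap comes to 8.0 kcal/mol.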